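In `O=[N+]([O-])c1ccc(-[c:5]2[o:6][c:4](=O)[s:1][n:8]2)o1>>O=[C:4]=[O:6].O=[N+]([O-])c1ccc([C:5]#[N+:8][S-:1])o1` the bonds to be broken are C5-O6 and S1-C4. The step drawn here, read from left to right, is a loss of carbon dioxide from a 1,3,4-oxathiazol-2-one to a nitrile sulfide. The reactant is one neutral molecule built on a five-membered ring. That ring runs C5, O6, C4, S1, N8 and back to C5. C4 is a carbonyl carbon, with an oxygen outside the ring joined to it by a double bond. C5 carries a furan ring, attached through a carbon next to the furan oxygen; the other carbon next to that oxygen bears a nitro group. C5-O6 joins the substituted ring carbon to the ring oxygen, and S1-C4 joins the sulfur to the carbonyl carbon. Breaking both cuts the ring in two places and parts C4 and O6 from C5, N8 and S1. The product side holds two molecules. One is carbon dioxide, made up of C4, O6 and the former carbonyl oxygen. The other is the nitrile sulfide, an open chain running from C5 through N8 to S1, with a formal positive charge on N8 and a formal negative charge on the terminal S1. No new bond joins two atoms that were unbonded in the reactant. C4-O6 rises to a double bond. C5-N8, a ring bond in the reactant, is a triple bond on the product side. The geometries, the harmonic frequencies and the energies all come from one level, B3LYP-D3(BJ)/def2-SVP in the gas phase; throughout this class one molecule becomes two; both reaction energies are differences between the separate, relaxed molecules of the two sides, product side less reactant side; free energies are for ideal gases at 298.15 K, each species at 1 atm. The electronic reaction energy of this step, 12.8 kcal/mol, becomes -1.1 kcal/mol in free energy: the correction amounts to -13.9 kcal/mol. The entropy term alone comes to -12.6 kcal/mol: two molecules move and turn freely where one did, and what was vibration is now free motion; beside the entropy term stands -1.3 kcal/mol of zero-point energy and thermal enthalpy. Across all classes, over 8,144 computed steps in which one molecule becomes two (none larger than 24 non-hydrogen atoms), the middle one of the corrections is -15.1 kcal/mol; four in five stay between -17.1 kcal/mol and -13.3 kcal/mol; for a similar step of a class not counted here: take 15.1 kcal/mol off its electronic reaction energy; margin 2.0 kcal/mol. The margin is too narrow for some kinds of splitting, though, which take off about 18 kcal/mol. Set apart as this class, 261 counted steps show a median correction of -14.0 kcal/mol, with -14.4 kcal/mol to -13.8 kcal/mol for four in five; this step's own correction lies inside that range. The class's rule gives a further step's reaction energy in free energy as its electronic reaction energy less 14.0 kcal/mol, give or take 0.4 kcal/mol, that range's farthest reach from its median; it is the correction's spread that the margin measures: how accurate the reaction energy is at this level is another matter. The coarser rule, worked on this step, gives -2.3 kcal/mol where the calculation has -1.1 kcal/mol: 1.2 kcal/mol apart, inside the coarser rule's margin of 2.0 kcal/mol. By the class's rule the estimate is 12.8 kcal/mol less 14.0 kcal/mol, or -1.2 kcal/mol: a gap of 0.1 kcal/mol to the computed -1.1 kcal/mol, inside that rule's margin of 0.4 kcal/mol; of the two the class's rule lands nearer. On the same geometries the more reliable ωB97M-V/def2-TZVP gives this step an electronic reaction energy of +22.6 kcal/mol. In free energy that makes +8.7 kcal/mol, which is uphill, not downhill.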